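A: Start with what the forecaster could see: the drawn reactant `Cl[CH2:8]/[CH:9]=[CH:2]\[CH:6]=[CH2:3]`, the drawn product `Cl/[CH:8]=[CH:9]\[CH:2]=[CH:6]/[CH3:3]`, the bonds that change, and the level and medium of the question. It saw no number of the calculation, no geometry of the saddle point and no energy.

B: And the drawing itself, what does it say?

A: C8 carries the chlorine and H8. From C8 the chain runs through C9, C2 and C6 to the methylene end C3. H8-C8 breaks and H8-C3 forms. The double bonds drawn at C9-C2 and C6-C3 drop to single bonds, and C8-C9 and C2-C6 rise to double bonds. In the product C3 is a methyl carbon and the chlorine stands on an alkene carbon.

B: How did the forecaster get from there to a transition state?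

A: The forecaster pictured a cyclic arrangement in which the hydrogen would lie roughly midway between the two end carbons. It reasoned that both partial bonds to H8 should be stretched beyond a normal bond. It expected the product to be somewhat more stable, so the breaking bond to C8 should be a little shorter than the forming bond to C3. Its committed guess was that the transition state would be central.

B: And the barrier?

A: The forecaster assumed that thermal shifts of this kind in open-chain dienes should be intrinsically costly. It reasoned that the chlorine would weaken the bond being broken by stabilising what develops at C8, so the barrier should come down somewhat from the unsubstituted case.

B: Then to the geometry. Where does H8 start?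

A: The optimised path has H8-C8 measuring 1.10 Å at the reactant end of the path. At the saddle point the calculation finds H8-C8 measuring 1.46 Å at the transition state. On that bond, the forecast of 1.39 Å for H8-C8 came out 0.07 Å too short, which counts as a hit.

B: And the other side of the hydrogen?

A: There the structure shows H8-C3 measuring 1.40 Å. The forecast of 1.47 Å for H8-C3 came out 0.07 Å too long, which counts as a hit. But the guess that the breaking bond would be shorter than the forming bond did not hold.

B: What moves in the imaginary mode?

A: The saddle point has a single imaginary frequency of 1506i cm-1, and of the stretching of the two forming and breaking bonds in the imaginary mode, H8-C3 makes up 50%.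

B: Lengths are one measure. How far have the bonds come electronically?

A: A convention is needed here: bond orders are Wiberg bond orders in the IAO basis and charges are IAO charges, at B3LYP-D3(BJ)/def2-SVP. In those terms the hydrogen carries an H8-C3 bond order of 0.49 at the transition state and an H8-C8 bond order of 0.44. Along the carbon chain there are a C8-C9 bond order of 1.36, a C9-C2 bond order of 1.48 and a C2-C6 bond order of 1.44.

B: Expressed as progress?

A: H8-C3 has made 50% of its change in bond order, and H8-C8 has made 53% of its change in bond order. As to where the saddle point lies along the way, the blind forecast that the transition state would be central holds: the transition state is central.

B: Does H8 pick up charge in transit?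

A: The computed charges are 0.16 e on H8 at the reactant end of the path and 0.14 e on H8 at the transition state.

B: Now the energies. On what footing?

A: For everything that comes now, energies are given in electronic energy at ωB97M-V/def2-TZVP//B3LYP-D3(BJ)/def2-SVP in the gas phase, unless something else is named, and a barrier is counted from the reactant at its lowest located minimum. Between the two sides the calculation gives a reaction energy of -2.6 kcal/mol in electronic energy between the separate, relaxed molecules of the two sides at ωB97M-V/def2-TZVP//B3LYP-D3(BJ)/def2-SVP in the gas phase.

B: Does a surrounding medium touch the climb?

A: For the polar case, going from the gas phase to the SMD (solvation model based on density) continuum model of acetonitrile at B3LYP-D3(BJ)/def2-SVP, in electronic energy, raises the barrier, counted from the reactant at its lowest located minimum, by 1.4 kcal/mol.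

B: And the climb itself?

A: The geometry's own functional yields a 36.6 kcal/mol barrier in electronic energy above the reactant at its lowest located minimum at B3LYP-D3(BJ)/def2-SVP in the gas phase. The reference value is a 41.1 kcal/mol barrier in electronic energy above the reactant at its lowest located minimum at ωB97M-V/def2-TZVP//B3LYP-D3(BJ)/def2-SVP in the gas phase.

B: Set against the forecast?

A: On the height of the saddle point, the blind forecast of 33.0 kcal/mol for the barrier in electronic energy above the reactant at its lowest located minimum at ωB97M-V/def2-TZVP//B3LYP-D3(BJ)/def2-SVP in the gas phase came out 8.1 kcal/mol too low.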